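In `C[C:7]1=[CH:2][C@@H:1](C2OCCO2)[O:8]1>>C[C:7](/[CH:2]=[CH:1]\C1OCCO1)=[O:8]`, C7 bears a methyl group, C2 bears a single hydrogen, and C1 bears a hydrogen and a dioxolane ring, attached through the acetal carbon that stands between the two ring oxygens. O8 carries no substituent: it is the ring oxygen bonded to both C7 and C1. The reactant `C[C:7]1=[CH:2][C@@H:1](C2OCCO2)[O:8]1` contains a four-membered ring of three carbons and one oxygen, with a carbon-carbon double bond inside that ring, and a five-membered ring attached to it by a carbon-carbon single bond. C1 is the one stereocentre drawn in the reactant. The acetal carbon is a direct neighbour of C1, and its two oxygens stand two bonds away from C1. The methyl group is the neighbour of C7 outside the four-membered ring.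

As drawn, from left to right, this step is a four-electron ring opening of a 2H-oxete.

O8-C1 breaks, and it is the one bond of the step that disappears from the drawing. No bond forms between atoms that were unbonded in the reactant: the other three changes concern atom pairs that are already joined. O8-C7 rises to a double bond, which creates a carbonyl group at C7. C2-C1 rises to a double bond. C7-C2 drops to a single bond. Read along the chain, the carbon-carbon double bond has moved from C7-C2 to C2-C1, and O8 has gone from two neighbours to one. C1 goes from four neighbours to three and is no longer a stereocentre. The product `C[C:7](=[O:8])/[CH:2]=[CH:1]\C1OCCO1` is an open-chain enone and an isomer of the reactant, with no atom gained or lost and no formal charge on either side. Its C7 carries the methyl group and the carbonyl oxygen O8, making an acetyl group on C2. Its C1 carries the dioxolane ring, drawn unchanged from the reactant. The new double bond C2-C1 is drawn cis, with the acetyl group and the dioxolane ring on the same side.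

How far a bond has come means the share that it has made of its change in Wiberg bond order between the path's two ends; energies are electronic, at B3LYP-D3(BJ)/def2-SVP, in the gas phase, counted from the minimum at the reactant end of the path. The barrier comes to 27.3 kcal/mol, the reaction energy to -24.5 kcal/mol. The saddle point has O8-C1 at 2.00 Å (bond order 0.48). 50%: so far the breaking bond has come at the saddle point; over 209 steps of the class, computed alike, the median is 48%, and the middle eight tenths run from 45% to 57%: this step lies inside that span. Cut in two at their median reaction energy, -27.6 kcal/mol, these steps part so: the more downhill half has its saddle points at a median of 48%, the other half at 50%: 2 points apart, the more downhill half the less far along, but step by step the tie is weak (a correlation of +0.23 between reaction energy and progress; under +0.50): in this class the two halves do not part clearly; this step is of the less downhill half. Over 87 classes computed alike the classes' saddle points lie at a median of 27% in the most downhill third of the classes, by their median reaction energies (-107.9 kcal/mol to -31.5 kcal/mol), of 39% in the middle third and of 51% in the third at the uphill end (-9.5 kcal/mol to +39.7 kcal/mol); this step's class, at -27.6 kcal/mol, stands in the middle third; for related steps textbooks know this direction, the more downhill the earlier the saddle point, as the Hammond postulate. Within 9 points of the median of this step's class: there lie eight of ten or more of its steps, and so much a next step of the class has to allow for.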